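In `CC(=O)OC[C:5](COC(C)=O)=[C:4]=O.FC(F)(F)[C:7]#[CH:1]>>CC(=O)OC[C:5]1(COC(C)=O)[C:4](=O)[CH:1]=[C:7]1C(F)(F)F`, C5 carries two methylene arms, each bearing an acetate ester group, and is double-bonded to C4, the central ketene carbon, which also bears the oxygen. On the other partner, C7 bears the trifluoromethyl group, and C1 is the alkyne end that keeps its hydrogen. As drawn, from left to right, this step is a [2+2] cycloaddition of a ketene with an alkyne to a cyclobutenone. The two new bonds are C5-C7 and C4-C1. C5-C4 drops to a single bond, and C1-C7 is drawn triple on the left and double on the right. The product contains a four-membered ring, with the ketone carbon and the trifluoromethyl-bearing carbon on either side of the carbon that carries both ester arms.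

How high is the barrier of this step? From which point on the path is it counted, and how far does the number move with that point, with the level of theory and with the medium? What follows is electronic energy at ωB97M-V/def2-TZVP on geometries from B3LYP-D3(BJ)/def2-SVP in the gas phase, with each barrier counted from the separated molecules, wherever nothing else is named. For the saddle point between these structures, the calculation finds a 32.8 kcal/mol barrier at ωB97M-V/def2-TZVP//B3LYP-D3(BJ)/def2-SVP in the gas phase, in electronic energy, above the separated molecules.

The two partners also form a complex, the minimum at the reactant end of the path, and this minimum offers a second starting point. That zero gives a 36.6 kcal/mol barrier at ωB97M-V/def2-TZVP//B3LYP-D3(BJ)/def2-SVP in the gas phase, in electronic energy, above the complex of the two partners. The level used for the geometries allows the same comparison between the two zeros. Counted from the complex of the two partners the barrier in electronic energy at B3LYP-D3(BJ)/def2-SVP in the gas phase is 6.8 kcal/mol higher than counted from the separated molecules. One caution: in a basis of this size each partner borrows the other's basis functions once the two are close, which lowers the complex and the transition state by a few kcal/mol against the separated molecules (basis-set superposition).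

The next question concerns the level of theory, with the structures left untouched and the separated molecules as the zero. Keeping the structures of the saddle point and of the minima on both sides as B3LYP-D3(BJ)/def2-SVP gave them, the barrier in electronic energy above the separated molecules in the gas phase is 22.8 kcal/mol at B3LYP-D3(BJ)/def2-SVP, 21.6 kcal/mol at B3LYP-D3(BJ)/6-31G(d), 33.4 kcal/mol at ωB97X-D/def2-TZVP and 32.8 kcal/mol at ωB97M-V/def2-TZVP. For the smaller basis set, going from B3LYP-D3(BJ)/def2-SVP to B3LYP-D3(BJ)/6-31G(d)//B3LYP-D3(BJ)/def2-SVP, in electronic energy in the gas phase, lowers the barrier, counted from the separated molecules, by 1.2 kcal/mol. For the other functional, going from B3LYP-D3(BJ)/def2-SVP to ωB97X-D/def2-TZVP//B3LYP-D3(BJ)/def2-SVP, in electronic energy in the gas phase, raises the barrier, counted from the separated molecules, by 10.6 kcal/mol.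

Solvent comes last, with two continuum models for each of two solvents. For the first solvent, the barrier, counted from the separated molecules, moves by 0.9 kcal/mol on the way from the gas phase into a conductor-like polarizable continuum model of toluene, at B3LYP-D3(BJ)/def2-SVP, in electronic energy: the two values count as about the same. With its second model, the barrier, counted from the separated molecules, moves by 0.3 kcal/mol on the way from the gas phase into the SMD (solvation model based on density) continuum model of toluene, at B3LYP-D3(BJ)/def2-SVP, in electronic energy: the two values count as about the same. For the second solvent, the barrier, counted from the separated molecules, rises by 1.5 kcal/mol on the way from the gas phase into a conductor-like polarizable continuum model of acetonitrile, at B3LYP-D3(BJ)/def2-SVP, in electronic energy. With that solvent's second model, the barrier, counted from the separated molecules, moves by 0.5 kcal/mol on the way from the gas phase into the SMD (solvation model based on density) continuum model of acetonitrile, at B3LYP-D3(BJ)/def2-SVP, in electronic energy: the two values count as about the same.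

The step ends with a -39.5 kcal/mol reaction energy at ωB97M-V/def2-TZVP//B3LYP-D3(BJ)/def2-SVP in the gas phase, in electronic energy, between the minima at the two ends of the path. The same path carries a -41.3 kcal/mol reaction energy at B3LYP-D3(BJ)/def2-SVP in the gas phase, in electronic energy, between the minima at the two ends of the path.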